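Bonds for `CC(C)(C)[N+:3](=[CH2:2])[O-:5].C[C:1]#[C:9]C=O>>CC(C)(C)[N:3]1[CH2:2][C:9](C=O)=[C:1](C)[O:5]1`: C2-C9 forms and O5-C1 forms, C2-N3 drops to a single bond, C9-C1 drops to a double bond, and no bond breaks outright. One molecule is overall neutral but carries formal charges on two neighbouring atoms: N3 is cationic and O5 is anionic. N3 also bears a tert-butyl group. C2, at the other end of the double bond to N3, is a bare methylene end with two hydrogens and no substituent. The other molecule is a four-carbon aldehyde with a triple bond in its chain. C1 is the triple-bond carbon bearing the methyl group, and C9 is the triple-bond carbon bearing the formyl group. The product is a single molecule with no formal charges and one new ring of five atoms. In it, C9 bears C2 beside its formyl group, C1 bears O5 beside its methyl group, and N3 has three single bonds, to C2, O5 and the tert-butyl carbon.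

We have computed 57 reactions of this reaction's class ourselves and counted them into a card (a summary in numbers, counted over reactions of one class); as drawn, each of them is a 1,3-dipolar cycloaddition of a nitrone to an alkyne; these reactions all pair a nitrone with a disubstituted alkyne. Energies are electronic energies at ωB97M-V/def2-TZVP//B3LYP-D3(BJ)/def2-SVP in the gas phase; a barrier counts from the separated molecules. The barriers on the card centre on a median of 12.0 kcal/mol and, for eight of ten, stay between 6.5 kcal/mol and 14.5 kcal/mol. The card checks itself: one member is left out and estimated by the median of the rest, and so each in turn; the mean miss is 2.3 kcal/mol, and for 61% of the members the estimate comes within two kcal/mol. This reaction's own estimate, made without it, is 12.0 kcal/mol. This reaction's own calculation finds a barrier of 6.8 kcal/mol. That lies inside the span of the card's middle eight tenths. Estimate and calculation lie 5.2 kcal/mol apart, the estimate too high; on the mean the card errs by 2.3 kcal/mol, so this miss is the larger. At the saddle point, C2-C9: between 2.07 Å and 2.28 Å in eight of ten of the card's reactions, 2.20 Å by the card's estimate, 2.27 Å in the calculation; O5-C1: between 2.02 Å and 2.32 Å in eight of ten of the card's reactions, 2.12 Å by the card's estimate, 1.92 Å in the calculation.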